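Start with the alkyne `[CH:8]#[C:9]C(C)(C)CC`: its inner carbon, C9, carries a carbon that bears two methyl groups and an ethyl group, and its terminal carbon, C8, carries one hydrogen. The other molecule, `Cl[B:2](Cl)[Cl:7]`, is boron trichloride, with three chlorines on the boron, B2. Here is the step as drawn: `CCC(C)(C)[C:9]#[CH:8].Cl[B:2](Cl)[Cl:7]>>CCC(C)(C)/[C:9](=[CH:8]/[Cl:7])[B:2](Cl)Cl`.

The step drawn here, read from left to right, is a haloboration of an alkyne, boron and the halogen adding to one side over four centres.

What changes between the labelled atoms? C9-B2 forms, which puts the boron on the inner carbon, next to the branched alkyl group. Which chlorine do you follow? Cl7 passes from B2 to C8: B2-Cl7 breaks and C8-Cl7 forms. C9-C8, a triple bond in the alkyne, is a double bond in the product. And what do you have at the boron? B2 has three neighbours on both sides of the arrow: three chlorines in the reactant, two chlorines and C9 in the product. The product is an alkene with a dichloroboryl group on C9 and Cl7 on C8.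

As its zero a barrier has the separated molecules; the level is B3LYP-D3(BJ)/def2-SVP throughout, and the kind of energy is electronic; every structure stays as optimised in the gas phase; a solvent model changes the energy alone. From the gas phase to a conductor-like polarizable continuum model of acetonitrile this step's barrier goes from 13.0 kcal/mol to 9.5 kcal/mol, and the shift is -3.5 kcal/mol. Across the 56 steps counted in this class, the barrier shifts by a median of -3.3 kcal/mol, in eight of ten steps by -5.6 kcal/mol to -1.0 kcal/mol; this step is one of the counted; it lies within that span. Should a further step of the class come up, the barrier in the conductor-like model of acetonitrile is estimated as the one in the gas phase less 3.3 kcal/mol, the margin being 2.3 kcal/mol, the span's greatest distance from the median; the margin tells how well the one medium's barrier can stand in for the other's, nothing on the continuum model's accuracy; the margin of this class is larger than half of its median shift (2.3 kcal/mol against 3.3 kcal/mol): in eight of ten counted steps the barrier shifts the same way, by -5.6 kcal/mol at one end and -1.0 kcal/mol at the other. This step's barrier by the rule is 13.0 kcal/mol less 3.3 kcal/mol, which is 9.7 kcal/mol, while the conductor-like model of acetonitrile gives 9.5 kcal/mol; the gap, 0.2 kcal/mol, lies inside the margin; without the 3.3 kcal/mol of the rule the gap is 3.5 kcal/mol.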